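`[H]/N=C(N)/[C:1](C)=[C:9](\[NH2:5])[CH2:2]C`

C2-C1 to make and C2-C9 to break, in this reaction: `[H]/N=C(N)/[C:1](C)=[C:9](\[NH2:5])[CH2:2]C>>[H]/N=C(\N)[C:1](C)([C-:9]=[NH2+:5])[CH2:2]C`. The steps of one class all share one pattern of changing bonds between the same elements; in this step a carbon-carbon bond forms, a carbon-carbon bond breaks, a carbon-nitrogen single bond becomes a double bond and a carbon-carbon double bond becomes a single bond; the members are steps that start from one molecule, taken from a public data set and computed anew. In the steps of one class the same bonds change and the same ones share an atom; the members have at most 10 non-hydrogen atoms.

The reactant is an open-chain enamine, uncharged at every atom as drawn. C1 and C9 are the two ends of its carbon-carbon double bond. C1 carries a methyl group and an amidine group, whose central carbon bears an imine nitrogen and an amino nitrogen. C9 carries the amino nitrogen N5 and an ethyl group, attached through its methylene carbon C2. N5 bears two hydrogens, and C9 bears none.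

In this one step C2-C9 breaks and C2-C1 forms, which places the ethyl group on C1. C9-C1 drops to a single bond, and C9-N5 rises to a double bond. At the saddle point C1, C2 and C9 form a three-membered ring, with N5 outside it.

The product has C1 as a quaternary carbon, bonded to the methyl group, the ethyl group, the amidine group and C9. C9 now has two neighbours, C1 and N5, and a formal minus charge. N5 has a formal plus charge, which leaves the molecule neutral overall.

The two barriers told here count from the minimum at the reactant end of the path; in this class one molecule passes through the saddle point; all at B3LYP-D3(BJ)/def2-SVP, geometries and harmonic frequencies too, as an ideal gas at 298.15 K and 1 atm. To reach a free energy of activation the electronic barrier is corrected for zero-point energy, for thermal enthalpy and, through minus the temperature times its change, for entropy. -1.9 kcal/mol: that is the correction of this step, whose barrier is 84.6 kcal/mol in electronic energy and 82.7 kcal/mol in free energy. Over 110 counted steps of the class: a median correction of -1.6 kcal/mol, -2.5 kcal/mol to -0.8 kcal/mol for four in five; this step's correction lies inside that range. A margin of 0.9 kcal/mol around the electronic barrier less 1.6 kcal/mol took in at least four in five of these steps: keep it for a further step. Here: 84.6 kcal/mol less 1.6 kcal/mol leaves 83.0 kcal/mol, against 82.7 kcal/mol computed: 0.3 kcal/mol apart, inside the margin.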